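What exactly changes when this ring gives up dihydrogen, and how high is the barrier for it?

Start with the groups around the reacting atoms, which you can read straight from the drawing: a ring nitrogen bearing a methyl group stands next to both reacting carbons in `CN1[CH2:4][CH:5]=[CH:9][CH2:6]1>>Cn1[cH:4][cH:5][cH:9][cH:6]1.[H][H]`.

The step drawn here, read from left to right, is a loss of dihydrogen from a five-membered ring (a 1,4-elimination across the ring).

Take the reactant slowly. It is a neutral five-membered ring of one nitrogen and four carbons. Going round from the nitrogen you meet C4, C5, C9 and C6, and then the nitrogen again. C4 and C6 are the two methylene carbons: each is bonded to the ring nitrogen and each carries two hydrogens. C5 and C9 carry one hydrogen each, and they are joined to each other by the one double bond of the ring. The methyl group stands on the nitrogen, outside the ring, and none of its bonds changes.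

The two hydrogens to watch are H4 on C4 and H6 on C6. The carbons that hold them are linked through the nitrogen on one side and through C5 and C9 on the other. Two bonds break, H4-C4 and C6-H6, and one new bond forms, H4-H6, which makes up the second product, a molecule of dihydrogen. The other hydrogen on C4 and the other hydrogen on C6 stay where they are, and C5 and C9 keep theirs.

What is new in the ring product, a pyrrole with the methyl group still on nitrogen, is its pair of double bonds: C4-C5 and C9-C6 each rise to a double bond, and C5-C9 drops to a single bond. C4 and C6 now bear one hydrogen each.

Both barriers count from the reactant at its lowest located minimum, at B3LYP-D3(BJ)/def2-SVP in the gas phase, with geometries and harmonic frequencies of that level; in this class one molecule passes through the saddle point.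

Vibrations keep half a quantum each even at absolute zero: the zero-point energy; its change on the way to the saddle point goes into the barrier.

This reaction's barrier: 45.2 kcal/mol in electronic energy, 40.8 kcal/mol with zero-point energy; the correction is -4.4 kcal/mol.

Four in five of 159 counted reactions of the class show a correction from -5.1 kcal/mol to -4.5 kcal/mol, median -4.6 kcal/mol.

For a further reaction of the class: its electronic barrier less 4.6 kcal/mol, margin 0.5 kcal/mol: enough in at least four of five counted reactions.

Here: 45.2 kcal/mol less 4.6 kcal/mol leaves 40.6 kcal/mol, against 40.8 kcal/mol computed: 0.2 kcal/mol apart, inside the margin.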